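A: Take the step as drawn: `FC(F)(F)/[CH:6]=[CH:7]/[CH2:2][Si:9](F)(F)F>>FC(F)(F)[C@@H:6]([CH:7]=[CH2:2])[Si:9](F)(F)F`. On the left, Si9 carries three fluorines and sits on the methylene carbon C2. C7 stands next to C2, and the double bond runs from C7 to C6, which carries the trifluoromethyl group and one hydrogen.

B: And on the right?

A: C6 now carries Si9 as well as the trifluoromethyl group, and C2 has become a methylene end. Si9-C2 breaks, the new bond Si9-C6 forms, C7-C6 drops to a single bond and C2-C7 rises to a double bond.

A: The step drawn here, read from left to right, is a 1,3-silyl shift of an allylsilane.

B: Then the open questions. How high is the saddle point above the reactant, and what does "the barrier" mean once we leave the bare electronic energy? Which way does each correction move it?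

A: Start from the convention. The level is ωB97M-V/def2-TZVP//B3LYP-D3(BJ)/def2-SVP in the gas phase and the energies are given in electronic energy, unless something else is named; a barrier is counted from the reactant at its lowest located minimum. For this step the calculation finds a barrier of 46.5 kcal/mol in electronic energy above the reactant at its lowest located minimum at ωB97M-V/def2-TZVP//B3LYP-D3(BJ)/def2-SVP in the gas phase.

B: Where does zero-point energy place it?

A: With zero-point energy, the step carries a barrier of 45.8 kcal/mol in electronic energy with zero-point energy above the reactant at its lowest located minimum at ωB97M-V/def2-TZVP//B3LYP-D3(BJ)/def2-SVP in the gas phase. As a shift, going from electronic energy to electronic energy with zero-point energy at B3LYP-D3(BJ)/def2-SVP in the gas phase moves the barrier, counted from the reactant at its lowest located minimum, by 0.7 kcal/mol, which counts as about the same.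

B: And enthalpy?

A: In enthalpy the same saddle point comes out with a barrier of 45.2 kcal/mol in enthalpy above the reactant at its lowest located minimum at ωB97M-V/def2-TZVP//B3LYP-D3(BJ)/def2-SVP in the gas phase. Seen as a shift, going from electronic energy to enthalpy at B3LYP-D3(BJ)/def2-SVP in the gas phase lowers the barrier, counted from the reactant at its lowest located minimum, by 1.3 kcal/mol.

B: Now free energy, with the modes treated as harmonic.

A: The harmonic treatment gives the step a barrier of 48.1 kcal/mol in free energy (harmonic, 1 atm) above the reactant at its lowest located minimum at ωB97M-V/def2-TZVP//B3LYP-D3(BJ)/def2-SVP in the gas phase. As a shift, going from electronic energy to free energy (harmonic, 1 atm) at B3LYP-D3(BJ)/def2-SVP in the gas phase raises the barrier, counted from the reactant at its lowest located minimum, by 1.6 kcal/mol.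

B: What happens when the low modes are treated differently?

A: Under the treatment after Grimme, the step has a barrier of 47.1 kcal/mol in free energy (low modes after Grimme, 1 atm) above the reactant at its lowest located minimum at ωB97M-V/def2-TZVP//B3LYP-D3(BJ)/def2-SVP in the gas phase.

B: One term remains, the standard state. What is it?

A: A standard state is the reference that a free energy is quoted for: a fixed pressure for a gas, a fixed concentration for a dissolved species. With a concentration as reference, the harmonic treatment gives a barrier of 48.1 kcal/mol in free energy (harmonic, 1 M) above the reactant at its lowest located minimum at ωB97M-V/def2-TZVP//B3LYP-D3(BJ)/def2-SVP in the gas phase. With the low modes after Grimme, the same reference gives a barrier of 47.1 kcal/mol in free energy (low modes after Grimme, 1 M) above the reactant at its lowest located minimum at ωB97M-V/def2-TZVP//B3LYP-D3(BJ)/def2-SVP in the gas phase.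

B: Where does the step lead, once past the saddle point?

A: The step has a reaction energy in electronic energy between the minima at the two ends of the path at B3LYP-D3(BJ)/def2-SVP in the gas phase that comes to 2.4 kcal/mol. The path also has a reaction energy in electronic energy between the minima at the two ends of the path at ωB97M-V/def2-TZVP//B3LYP-D3(BJ)/def2-SVP in the gas phase that comes to 3.1 kcal/mol.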